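`CO[C:6](C)=[C:7]=O.CC(C)(C)[CH:9]=[O:5]`

C6 bears a methoxy group and a methyl group and is doubly bonded to C7, whose other double bond goes to an oxygen. C9 bears a tert-butyl group and a hydrogen and is doubly bonded to O5. The reaction as drawn is `CO[C:6](C)=[C:7]=O.CC(C)(C)[CH:9]=[O:5]>>CO[C@:6]1(C)[C:7](=O)[O:5][C@H:9]1C(C)(C)C`. As drawn, from left to right, this step is a [2+2] cycloaddition of a ketene with a carbonyl compound to a beta-lactone. C6-C9 forms and C7-O5 forms. C6-C7 drops to a single bond, and C9-O5 drops to a single bond. The ring of the product has four atoms.

The forecaster reasoned that the methoxy group on C6 would have opposing effects, and that the barrier would stay near that of a plain alkylketene. The forecaster expected the tert-butyl group on C9 to add to the barrier as C6 approached. The forecaster thought an uncatalysed addition in the gas phase would be intrinsically slow. The forecaster reasoned that trading two pi bonds for two sigma bonds would make the step release energy, and that the new four-membered ring would trim that gain. The forecaster expected the quaternary C6 to trim the gain further.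

Turning to the calculation, what follows is electronic energy at ωB97M-V/def2-TZVP on geometries from B3LYP-D3(BJ)/def2-SVP in the gas phase wherever nothing else is named, with each barrier counted from the separated molecules. The saddle point comes out with a 22.9 kcal/mol barrier in electronic energy above the separated molecules at ωB97M-V/def2-TZVP//B3LYP-D3(BJ)/def2-SVP in the gas phase. The blind forecast of 32.0 kcal/mol for the barrier in electronic energy above the separated molecules at ωB97M-V/def2-TZVP//B3LYP-D3(BJ)/def2-SVP in the gas phase came out 9.1 kcal/mol too high.

The same saddle point carries other numbers once the nuclear motions enter. The next entry is a 24.1 kcal/mol barrier in electronic energy with zero-point energy above the separated molecules at ωB97M-V/def2-TZVP//B3LYP-D3(BJ)/def2-SVP in the gas phase. The enthalpy of activation is the difference in enthalpy between the transition state and the reactants. The thermal correction leads to a 23.3 kcal/mol barrier in enthalpy above the separated molecules at ωB97M-V/def2-TZVP//B3LYP-D3(BJ)/def2-SVP in the gas phase. The next entry on the ladder is a 37.7 kcal/mol barrier in free energy (harmonic, 1 atm) above the separated molecules at ωB97M-V/def2-TZVP//B3LYP-D3(BJ)/def2-SVP in the gas phase. With the low modes handled differently, the figure is a 38.1 kcal/mol barrier in free energy (low modes after Grimme, 1 atm) above the separated molecules at ωB97M-V/def2-TZVP//B3LYP-D3(BJ)/def2-SVP in the gas phase. A change of standard state gives a 35.8 kcal/mol barrier in free energy (harmonic, 1 M) above the separated molecules at ωB97M-V/def2-TZVP//B3LYP-D3(BJ)/def2-SVP in the gas phase. Both changes at once give a 36.2 kcal/mol barrier in free energy (low modes after Grimme, 1 M) above the separated molecules at ωB97M-V/def2-TZVP//B3LYP-D3(BJ)/def2-SVP in the gas phase.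

The geometries can also be kept while the method changes. On the geometries optimised at B3LYP-D3(BJ)/def2-SVP, the saddle point's and those of the minima on both sides, the barrier in electronic energy above the separated molecules in the gas phase comes to 18.2 kcal/mol at B3LYP-D3(BJ)/def2-SVP, 23.1 kcal/mol at B3LYP-D3(BJ)/def2-TZVP, 15.6 kcal/mol at PBE0-D3(BJ)/def2-SVP, 25.4 kcal/mol at ωB97X-D/def2-TZVP and 22.9 kcal/mol at ωB97M-V/def2-TZVP. Each shift below is taken against the level of the geometries. In electronic energy in the gas phase, the change from B3LYP-D3(BJ)/def2-SVP to B3LYP-D3(BJ)/def2-TZVP//B3LYP-D3(BJ)/def2-SVP raises the barrier, counted from the separated molecules, by 4.8 kcal/mol. Likewise, in electronic energy in the gas phase, the change from B3LYP-D3(BJ)/def2-SVP to PBE0-D3(BJ)/def2-SVP//B3LYP-D3(BJ)/def2-SVP lowers the barrier, counted from the separated molecules, by 2.6 kcal/mol. The third comparison runs the same way: in electronic energy in the gas phase, the change from B3LYP-D3(BJ)/def2-SVP to ωB97X-D/def2-TZVP//B3LYP-D3(BJ)/def2-SVP raises the barrier, counted from the separated molecules, by 7.1 kcal/mol.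

Continuum solvent comes last. Going from the gas phase to a conductor-like polarizable continuum model of acetonitrile at B3LYP-D3(BJ)/def2-SVP, in electronic energy, raises the barrier, counted from the separated molecules, by 1.1 kcal/mol. With the second continuum treatment, going from the gas phase to the SMD (solvation model based on density) continuum model of acetonitrile at B3LYP-D3(BJ)/def2-SVP, in electronic energy, raises the barrier, counted from the separated molecules, by 1.5 kcal/mol. For the other solvent, going from the gas phase to a conductor-like polarizable continuum model of toluene at B3LYP-D3(BJ)/def2-SVP, in electronic energy, moves the barrier, counted from the separated molecules, by 0.7 kcal/mol, which counts as about the same. Its second treatment adds a final entry: going from the gas phase to the SMD (solvation model based on density) continuum model of toluene at B3LYP-D3(BJ)/def2-SVP, in electronic energy, raises the barrier, counted from the separated molecules, by 1.5 kcal/mol.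

The path ends in the product, and the calculation reports a reaction energy in electronic energy between the minima at the two ends of the path at ωB97M-V/def2-TZVP//B3LYP-D3(BJ)/def2-SVP in the gas phase that comes to -35.6 kcal/mol. Alongside it stands a reaction energy in electronic energy between the minima at the two ends of the path at B3LYP-D3(BJ)/def2-SVP in the gas phase that comes to -31.0 kcal/mol. A further figure for the step is a reaction energy in electronic energy between the separate, relaxed molecules of the two sides at ωB97M-V/def2-TZVP//B3LYP-D3(BJ)/def2-SVP in the gas phase that comes to -40.4 kcal/mol. The blind forecast of -26.0 kcal/mol for the reaction energy in electronic energy between the separate, relaxed molecules of the two sides at ωB97M-V/def2-TZVP//B3LYP-D3(BJ)/def2-SVP in the gas phase came out 14.4 kcal/mol too high.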